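Here on the board we have `COC(=O)[c:5]1[cH:1][cH:9]o[cH:3]1.FC(F)C[CH:7]=[O:6]>>COC(=O)[C:5]1=[CH:1][C@H:9]2O[C@@H:3]1[O:6][C@@H:7]2CC(F)F`. The forecaster thought of the five-membered ring as a four-atom diene across C3, C5, C1 and C9, with C7 and O6 as the two-atom partner. The step drawn here, read from left to right, is a hetero-Diels-Alder reaction of a diene with a heterodienophile. Partner A is `COC(=O)[c:5]1[cH:1][cH:9]o[cH:3]1`, which bears C1, C3, C5 and C9, and partner B is `[O:6]=[CH:7]CC(F)F`, which bears O6 and C7.

Let us read the drawing before anything else. The ester group stands on C5, and the difluoroethyl group stands on C7. Two bonds form, C9-C7 and C3-O6, and the ring oxygen stays bonded to C3 and C9, so it ends up as a bridge. C1-C5 gains double-bond character, while C9-C1, C5-C3 and C7-O6 each drop to a single bond.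

Now, what would somebody with only these structures make of it? The forecaster judged the ring a reluctant diene. It reasoned that the ester on C5 would weaken the ring as a donor toward the carbonyl. The forecaster thought the difluoroethyl group would make the aldehyde electron poor, but it reasoned that the ring would be too deactivated to exploit that. The forecaster concluded that neither polarization would offer much help, and that the barrier would pay for this poor pairing.

On the two contacts, the forecaster reasoned that C9 would be the more nucleophilic carbon since it stands remote from the ester. It thought that a carbon-carbon bond would be better developed than a carbon-oxygen bond at comparable distances. The forecaster expected C3-O6 to stay the longer of the two contacts. The forecaster expected an uphill step with both bonds already short, and it concluded that the transition state would be late.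

Now we turn to the calculation. Unless something else is named, barriers are counted from the separated molecules and given in electronic energy, in the gas phase, at ωB97M-V/def2-TZVP//B3LYP-D3(BJ)/def2-SVP. The reacting atoms form a ring of six atoms at the transition state, and the path is exo. The path has a single stage. How high is the climb? The barrier in electronic energy above the separated molecules in the gas phase, always with the saddle point and the minima on both sides as optimised at B3LYP-D3(BJ)/def2-SVP, comes to 22.3 kcal/mol at B3LYP-D3(BJ)/def2-SVP, 21.5 kcal/mol at M06-2X/6-31G(d), 20.5 kcal/mol at PBE0-D3(BJ)/def2-TZVP, 24.5 kcal/mol at ωB97X-D/6-311+G(d,p) and 23.4 kcal/mol at ωB97M-V/def2-TZVP. The blind forecast of 29.0 kcal/mol for the barrier in electronic energy above the separated molecules at ωB97M-V/def2-TZVP//B3LYP-D3(BJ)/def2-SVP in the gas phase turned out 5.6 kcal/mol too high. For the two sides of the step we write down a reaction energy that comes to -0.3 kcal/mol in electronic energy between the separate, relaxed molecules of the two sides at ωB97M-V/def2-TZVP//B3LYP-D3(BJ)/def2-SVP in the gas phase.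

Next we pull the saddle point apart into its two partners. The 27.7 kcal/mol of electronic energy to distort partner A, the 19.9 kcal/mol of electronic energy to distort partner B and the electronic interaction energy of -25.3 kcal/mol between them add up to the barrier of 22.3 kcal/mol in electronic energy above the separated molecules at B3LYP-D3(BJ)/def2-SVP in the gas phase. The electronic distortion energy of partner B at B3LYP-D3(BJ)/def2-SVP in the gas phase, 19.9 kcal/mol, is smaller than that of partner A, 27.7 kcal/mol. Beside these we draw the frontier orbitals across the two partners. The gap from the HOMO of partner A to the LUMO of partner B at B3LYP-D3(BJ)/def2-SVP, 5.5 eV, is smaller than the gap from the HOMO of partner B to the LUMO of partner A at B3LYP-D3(BJ)/def2-SVP, 6.6 eV.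

Let us go to the saddle point itself and take the carbon-carbon contact. The optimised structure has C9-C7 at 1.89 Å at the transition state. The forecast of 2.05 Å for C9-C7 turned out 0.16 Å too long. The same bond then arrives at C9-C7 at 1.57 Å at the product end of the path. Turning to the carbon-oxygen contact, we read C3-O6 at 1.99 Å at the transition state. The forecast of 2.20 Å for C3-O6 turned out 0.21 Å too long. That bond then arrives at C3-O6 at 1.44 Å at the product end of the path.

We need one convention for the next quantities: bond orders are Wiberg bond orders in the IAO basis and charges are IAO charges, at B3LYP-D3(BJ)/def2-SVP. The two new bonds show a bond order of 0.57 for C9-C7 at the transition state and a bond order of 0.38 for C3-O6. Around the old ring we find a bond order of 1.54 for C1-C5, a bond order of 1.22 for C9-C1 and a bond order of 1.20 for C5-C3. The old carbonyl shows a bond order of 1.34 for C7-O6. How far has each new bond come? C9-C7 stands at 61% of its change in bond order, and C3-O6 stands at 42% of its change in bond order. The two forming bonds have made 51% of their change in bond order on average. The blind forecast that the transition state would be late does not hold: this is a central transition state.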